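Notes to self, for later. Start with the drawing: `CC[C:9]#[N+:6][O-:3].C[C:5]#[C:2]C=O>>CC[c:9]1[n:6][o:3][c:2](C=O)[c:5]1C`.

On the left, C9 carries the ethyl group and is triple-bonded to N6, and N6 is bonded to O3. The formal charges sit on those last two atoms, plus on N6 and minus on O3. In the partner, C5 carries the methyl group, C2 carries the aldehyde group, and C5 and C2 are joined by a triple bond. The two ends of that triple bond therefore bear different groups. On the right, the ethyl group is still on C9, the methyl group on C5 and the aldehyde group on C2, and C9, N6, O3, C2 and C5 make up a ring of five atoms. Two bonds form: C9-C5 forms and O3-C2 forms. The carbon with the ethyl group thus ends up joined to the carbon with the methyl group, and the oxygen to the carbon with the aldehyde group.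

The step drawn here, read from left to right, is a 1,3-dipolar cycloaddition of a nitrile oxide to an alkyne.

At the saddle point the reacting atoms form a ring of five atoms. The saddle point and the minima on both sides were optimised at B3LYP-D3(BJ)/def2-SVP, and every other level in these notes is a single point on those geometries.

Open points for me: how high does the saddle point stand above the separated molecules? What does each of the other levels do to that barrier, and by how much? And what becomes of the reaction energy from level to level?

What follows is electronic energy at B3LYP-D3(BJ)/def2-SVP in the gas phase, with each barrier counted from the separated molecules, wherever nothing else is named.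

I take the levels by name: the one that shares its functional with the geometry's own level, then the two with other functionals. Shifts go down in the notes before any barrier does.

Set against B3LYP-D3(BJ)/def2-SVP, B3LYP-D3(BJ)/6-31G(d)//B3LYP-D3(BJ)/def2-SVP lowers the barrier, counted from the separated molecules, by 1.7 kcal/mol; both barriers are in electronic energy in the gas phase.

Now the two levels with other functionals, in turn.

Set against B3LYP-D3(BJ)/def2-SVP, M06-2X/6-311+G(d,p)//B3LYP-D3(BJ)/def2-SVP raises the barrier, counted from the separated molecules, by 5.7 kcal/mol; both barriers are in electronic energy in the gas phase.

Set against B3LYP-D3(BJ)/def2-SVP, ωB97X-D/def2-TZVP//B3LYP-D3(BJ)/def2-SVP raises the barrier, counted from the separated molecules, by 6.6 kcal/mol; both barriers are in electronic energy in the gas phase.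

Next the barriers themselves, in the same order of levels, opening with the geometry's own. The starting figure is a barrier of 10.3 kcal/mol above the separated molecules, in electronic energy at B3LYP-D3(BJ)/def2-SVP in the gas phase. The next line in my notes has a barrier of 8.6 kcal/mol above the separated molecules, in electronic energy at B3LYP-D3(BJ)/6-31G(d)//B3LYP-D3(BJ)/def2-SVP in the gas phase. After it the calculation has a barrier of 16.0 kcal/mol above the separated molecules, in electronic energy at M06-2X/6-311+G(d,p)//B3LYP-D3(BJ)/def2-SVP in the gas phase. The list closes with a barrier of 16.9 kcal/mol above the separated molecules, in electronic energy at ωB97X-D/def2-TZVP//B3LYP-D3(BJ)/def2-SVP in the gas phase.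

Now the two ends of the step: the ring product on the right against the two open molecules on the left, level by level in the same order. The starting figure here is a reaction energy of -82.1 kcal/mol between the separate, relaxed molecules of the two sides, in electronic energy at B3LYP-D3(BJ)/def2-SVP in the gas phase. The next line reads as a reaction energy of -85.0 kcal/mol between the separate, relaxed molecules of the two sides, in electronic energy at B3LYP-D3(BJ)/6-31G(d)//B3LYP-D3(BJ)/def2-SVP in the gas phase. Then comes a reaction energy of -80.8 kcal/mol between the separate, relaxed molecules of the two sides, in electronic energy at M06-2X/6-311+G(d,p)//B3LYP-D3(BJ)/def2-SVP in the gas phase. The closing line is a reaction energy of -80.9 kcal/mol between the separate, relaxed molecules of the two sides, in electronic energy at ωB97X-D/def2-TZVP//B3LYP-D3(BJ)/def2-SVP in the gas phase.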